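In `COC(=O)[C@:3]12[C@@H](C)[C@H](C)[C@H:9]([CH:6]=[CH:7]1)[O:4][C:5]2=O>>COC(=O)[C:3]1=[CH:7][CH:6]=[CH:9][C@@H](C)[C@@H]1C.O=[C:5]=[O:4]`, the reacting atom C3 is a quaternary bridgehead: it bears a methyl ester group and is bonded to C5, to C7 and to a ring carbon that carries a methyl group. The other bridgehead, C9, bears one hydrogen and is bonded to O4, to C6 and to a second methyl-bearing ring carbon. The step drawn here, read from left to right, is a retro-Diels-Alder loss of carbon dioxide from the bicyclic adduct of a 2-pyrone and an alkene. The reactant `COC(=O)[C@:3]12[CH:7]=[CH:6][C@H:9]([O:4][C:5]1=O)[C@@H](C)[C@@H]2C` has three bridges between C3 and C9: the lactone bridge of C5 and O4, with a carbonyl oxygen on C5; the bridge of C6 and C7, drawn with a double bond and one hydrogen on each carbon; and a saturated bridge of two adjacent carbons, each with one methyl group and one hydrogen. Each bridge holds two atoms, so every ring through both bridgeheads has six atoms. Two bonds break in this step: C3-C5 and C9-O4. Across the atoms of the reacting framework, C3-C7 rises to a double bond, C6-C9 rises to a double bond, C7-C6 drops to a single bond, and O4-C5 rises to a double bond. What remains in `COC(=O)[C:3]1=[CH:7][CH:6]=[CH:9][C@@H](C)[C@@H]1C` is a single six-membered carbon ring: C3, now an alkene carbon, bears the ester group, and C9, also an alkene carbon, bears one hydrogen. The atoms C5 and O4, with the carbonyl oxygen on C5, make up `O=C=O`. In this class one molecule passes through the saddle point; level, geometries and harmonic frequencies: B3LYP-D3(BJ)/def2-SVP; an ideal gas, 298.15 K, 1 atm; barriers count from the reactant at its lowest located minimum. To the electronic barrier are added the changes in zero-point energy and thermal enthalpy and the entropy term, which is minus the temperature times the change in entropy. The electronic barrier of this step, 28.9 kcal/mol, becomes 26.2 kcal/mol in free energy: the correction amounts to -2.7 kcal/mol. One molecule keeps its translation and nearly all its rotation: the entropy term alone comes to -0.7 kcal/mol. 244 steps of the class are counted: their median correction is -3.0 kcal/mol, and four of five run from -3.5 kcal/mol to -2.6 kcal/mol; this step's correction lies inside that range. The rule to carry over: electronic barrier less 3.0 kcal/mol gives the barrier in free energy, within 0.5 kcal/mol for at least four in five counted steps. Here: 25.9 kcal/mol with the median correction, 26.2 kcal/mol by the calculation: 0.3 kcal/mol apart, inside the margin.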